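What does one group change when a five-membered ring gives up sulfur dioxide? To answer that, the structures come before any energy. The bromo member is `C[C@@H]1C=C(Br)CS1(=O)=O` and reacts as `C[C@@H:6]1[CH:9]=[C:3](Br)[CH2:2][S:1]1(=O)=O>>C/[CH:6]=[CH:9]/[C:3](Br)=[CH2:2].O=[S:1]=O`. The cyclobutyl member is `C[C@H]1C=C(C2CCC2)CS1(=O)=O` and reacts as `C[C@H:6]1[CH:9]=[C:3](C2CCC2)[CH2:2][S:1]1(=O)=O>>C/[CH:6]=[CH:9]/[C:3](C1CCC1)=[CH2:2].O=[S:1]=O`. The varied group sits on C3. Both C2-S1 and C6-S1 break, and the ring opens to a diene. C3 keeps all its neighbours, yet it is bonded to C2, an atom that gives up its bond to S1. C3-C2 rises to a double bond and C9-C3 drops to a single bond, while C6-C9 rises to a double bond. C6 is reached from C3 through C9.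

Two things have to be known: does the barrier respond to the group, and does the response reach only the bond beside C3, or the bond at C6 too? Energies need a convention: unless something else is named, an energy here is an electronic energy at ωB97M-V/def2-TZVP on geometries from B3LYP-D3(BJ)/def2-SVP in the gas phase, and a barrier is counted from the reactant at its lowest located minimum. For the two barriers, from the cyclobutyl member to the bromo member the barrier in electronic energy above the reactant at its lowest located minimum at ωB97M-V/def2-TZVP//B3LYP-D3(BJ)/def2-SVP in the gas phase goes down by 1.9 kcal/mol, from 34.5 kcal/mol to 32.6 kcal/mol.

A barrier says nothing about the shape of the saddle point, which needs its own inspection. For talk of how far bonds have come, by bond order is meant the Wiberg bond order in the IAO basis, by charge the IAO charge, at B3LYP-D3(BJ)/def2-SVP. Start beside the varied group: what length does C2-S1 have in each member? C2-S1 at the transition state of the bromo member, 2.17 Å, is longer than that bond at the transition state of the cyclobutyl member, 2.13 Å. And at the other carbon that lets go of sulfur? C6-S1 at the transition state of the bromo member, 2.44 Å, is shorter than that bond at the transition state of the cyclobutyl member, 2.48 Å.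

Those are comparisons across the pair, and each molecule still has to be read on its own. How do its two breaking bonds stand against each other? C2-S1 at the transition state of the bromo member, 2.17 Å, is shorter than C6-S1, 2.44 Å, and C2-S1 at the transition state of the cyclobutyl member, 2.13 Å, is shorter than C6-S1, 2.48 Å. A length is one thing and progress another, so what about progress? At the transition state of the cyclobutyl member, C2-S1 is less advanced than C6-S1. Where on the path do these saddle points lie? The transition state is central in both members.

What of the charges on the reacting atoms? The two members are about the same in the charge on C6, the charge on C2 and the charge on S1, all at the transition state. Where does the step end, once diene and sulfur dioxide have separated? The reaction energy in electronic energy between the separate, relaxed molecules of the two sides at ωB97M-V/def2-TZVP//B3LYP-D3(BJ)/def2-SVP in the gas phase for the cyclobutyl member, 18.8 kcal/mol, is higher than that for the bromo member, 15.2 kcal/mol.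

One check remains: what do the two barriers come to with the method that produced the geometries? The barrier in electronic energy above the reactant at its lowest located minimum at B3LYP-D3(BJ)/def2-SVP in the gas phase for the cyclobutyl member, 19.7 kcal/mol, and that for the bromo member, 19.4 kcal/mol, are about the same.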